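`[CH3:9][OH:7].COC[C:3](C1CCC1)=[O:8]>>[CH2:9]=[O:7].COC[C@@H:3](C1CCC1)[OH:8]`

`[CH3:9][OH:7].COC[C:3](CC(C)C)=[O:8]>>[CH2:9]=[O:7].COC[C@H:3](CC(C)C)[OH:8]`

The two reactions drawn here belong to one class: read from left to right, each is an uncatalysed transfer of two hydrogens from an alcohol to a carbonyl group.

Both reactions start from methanol, whose carbon C9 carries H9 and whose oxygen O7 carries H7. The second molecule in each is a ketone: its carbonyl carbon C3 is double-bonded to O8 and bears a methoxymethyl group, a methylene joined through an ether oxygen to a methyl group. The bond changes as drawn are common to the cyclobutyl member and the isobutyl member. H9-C3 and H7-O8 form, while H9-C9 and O7-H7 break. C9-O7 rises to a double bond and C3-O8 drops to a single bond. One group on the ketone distinguishes the two members, and it sits on C3, an atom that gains a bond. In the cyclobutyl member, C3 is joined directly to a ring carbon of the cyclobutyl group. That group is a ring of four carbons. In the isobutyl member, C3 is joined to the methylene of the isobutyl group, and that methylene is joined to a carbon bearing two methyl groups. The products of each reaction are formaldehyde, formed from methanol, and a secondary alcohol in which C3 carries the former H9, the hydroxyl oxygen O8 with the former H7, the methoxymethyl group and the group of its member.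

Each structure is the one optimised at B3LYP-D3(BJ)/def2-SVP, whatever the level of its energy; every barrier below is an electronic energy in the gas phase; a barrier means, for both members, the height above the separated molecules; two barriers that lie 1.0 kcal/mol or less apart count as too close to call. At B3LYP/def2-SVP the calculation gives 25.5 kcal/mol for the cyclobutyl member and 27.5 kcal/mol for the isobutyl member; the cyclobutyl member's is the lower by 2.0 kcal/mol. At B3LYP-D3(BJ)/def2-SVP the barrier is 20.6 kcal/mol for the cyclobutyl member and 22.3 kcal/mol for the isobutyl member; the gap is 1.7 kcal/mol, and the lower barrier is the cyclobutyl member's. Set against B3LYP/def2-SVP, B3LYP-D3(BJ)/def2-SVP moves the cyclobutyl member's barrier by -4.9 kcal/mol and the isobutyl member's by -5.2 kcal/mol; the isobutyl member's barrier less the cyclobutyl member's makes a gap of +2.0 kcal/mol before the change and of +1.7 kcal/mol after, a move of 0.3 kcal/mol. Over 250 counted pairs, made of 226 reactions of this class, by size, the median move is 5.2 kcal/mol for a barrier and 0.6 kcal/mol for a gap, and eight gaps of ten move by 1.2 kcal/mol or less; where the gap is called at B3LYP/def2-SVP, in 144 pairs, the order holds at B3LYP-D3(BJ)/def2-SVP in 111, turns in none and is too close to call in 33; this pair is one of those counted. With a further pair of the class in view, take the gap at B3LYP/def2-SVP as the estimate of the gap at B3LYP-D3(BJ)/def2-SVP, usually to within 1.2 kcal/mol; the barriers themselves move at least twice as far: 5.2 kcal/mol in the median against 0.6 kcal/mol; what is counted is what the change of level does to a pair's gap, not the error of either level. With 0.3 kcal/mol, the move of this pair's gap lies within the allowance of 1.2 kcal/mol; the pair's order holds: the cyclobutyl member has the lower barrier at B3LYP/def2-SVP and at B3LYP-D3(BJ)/def2-SVP.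

How often such an estimate holds was counted on some computed cases of the class; for further cases it may hold less often.

Outside that comparison, on the same geometries, the more reliable ωB97M-V/def2-TZVP gives barriers of 29.9 kcal/mol for the cyclobutyl member and 31.3 kcal/mol for the isobutyl member.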